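Which bonds have to be made and broken in this step: `COC(=O)c1ccc([C@@H:8]2[CH:1]=[CH:5][CH2:6][CH:11]=[CH:3]2)cc1>>COC(=O)c1ccc(-[c:8]2[cH:1][cH:5][cH:6][cH:11][cH:3]2)cc1.[H][H]`?

H8-H6 has to be made, and H8-C8 and C6-H6 have to be broken. As drawn, from left to right, this step is a loss of dihydrogen from a cyclohexa-1,4-diene to an arene. On the left stands one molecule: a six-membered carbon ring with two double bonds, carrying a benzene ring as its substituent. That benzene ring has a methyl ester group para to the point of attachment. The double bonds of the six-membered ring are C1-C5 and C11-C3. C8 is the ring carbon that bears the benzene ring, and H8 is its one hydrogen. C6 stands opposite C8 in the ring; it is a methylene carbon, with H6 and one further hydrogen. C1 and C5 link C8 to C6 on one side, C3 and C11 on the other, and each of these four carbons carries one hydrogen.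

On the right stand two molecules. One is dihydrogen, made of H8 and H6. The other is a biphenyl with the methyl ester group para to the link between its two benzene rings. The ring that held C8 and C6 is now a benzene ring, in which C8-C1, C8-C3, C5-C6 and C6-C11 gain double-bond character, while the double bonds C1-C5 and C11-C3 become bonds of that benzene ring. C8, with H8 gone, carries the other benzene ring and no hydrogen. C6, with H6 gone, carries one hydrogen.

Both levels are run on one set of geometries, from B3LYP-D3(BJ)/def2-SVP; each reaction energy is taken between the separate, relaxed molecules of the two sides; the energies are electronic, in the gas phase. From B3LYP-D3(BJ)/def2-SVP to ωB97M-V/def2-TZVP this step's reaction energy goes from -5.3 kcal/mol to -1.7 kcal/mol, a shift of +3.6 kcal/mol. Over 117 counted steps of this class, the median shift is +2.7 kcal/mol and eight of ten fall between +2.3 kcal/mol and +3.5 kcal/mol; this step is among those counted and lies over that span. On a further step of the class, the reaction energy at ωB97M-V/def2-TZVP is estimated as the one at B3LYP-D3(BJ)/def2-SVP plus 2.7 kcal/mol, usually to within 0.8 kcal/mol, that span's farthest reach from its median; it is the shift's spread that the margin measures: how near either level comes to the true value is another matter. On this step: -5.3 kcal/mol plus 2.7 kcal/mol gives -2.6 kcal/mol; the calculation at ωB97M-V/def2-TZVP has -1.7 kcal/mol, 0.9 kcal/mol away, outside the margin.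

How often such an estimate holds was counted on some computed cases of the class; for further cases it may hold less often.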